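The alkyne `COc1cccc([C:4]#[CH:2])c1` is terminal: C2 bears one hydrogen, and C4 bears a benzene ring that carries a methoxy group meta to the alkyne. The sulfenic acid `C[S:6][OH:9]` has a methyl group and O9 on S6, and O9 bears H9. The product is `COc1cccc(/[CH:4]=[CH:2]/[S@@:6](C)=[O:9])c1`. The step drawn here, read from left to right, is a syn addition of a sulfenic acid to an alkyne over five centres, giving the vinyl sulfoxide. The five centres are C4, C2, S6, O9 and H9. Two bonds form, C4-H9 and C2-S6, and one breaks, O9-H9. In the product C4 bears the ring and the former H9, and C2 bears S6 and one hydrogen; C4-C2, a triple bond in the alkyne, is drawn as a double bond, with the ring and S6 on opposite sides of it. S6 now bears the methyl group, C2 and a doubly bonded O9, and it is drawn as a stereocentre. On geometries from B3LYP-D3(BJ)/def2-SVP throughout: electronic energies in the gas phase, with barriers from the separated molecules. From B3LYP-D3(BJ)/def2-SVP to ωB97M-V/def2-TZVP this step's barrier goes from 9.4 kcal/mol to 14.9 kcal/mol: by +5.5 kcal/mol. Computed alike, 338 steps of its class show a median move of +6.1 kcal/mol; eight of ten of those steps lie between +5.4 kcal/mol and +6.8 kcal/mol: this step lies inside that span. To estimate the barrier at ωB97M-V/def2-TZVP of a next step computed alike, take its barrier at B3LYP-D3(BJ)/def2-SVP, add the median of the class and keep 0.7 kcal/mol as allowance; eight of ten or more of the counted steps lay inside. With no median added, this step's two barriers, 9.4 kcal/mol and 14.9 kcal/mol, are 5.5 kcal/mol apart; the sum with the median, 15.5 kcal/mol, is 0.6 kcal/mol off, within the allowance. This step is itself among the 338 steps counted.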